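`CC[C@@H:3](CC(=O)OC)[C:7](=O)[CH:1]=[N+:8]=[N-:5]`

Three bonds are at stake in this step, C3-C1, C3-C7 and C1-N8, and you read their fate from the labels in the drawing: `CC[C@@H:3](CC(=O)OC)[C:7](=O)[CH:1]=[N+:8]=[N-:5]>>CC[C@@H:3](CC(=O)OC)[CH:1]=[C:7]=O.[N:8]#[N:5]`. The step drawn here, read from left to right, is a Wolff rearrangement. What do you have on the left? One molecule, `CC[C@@H:3](CC(=O)OC)[C:7](=O)[CH:1]=[N+:8]=[N-:5]`, a diazo ketone: C7 is the carbonyl carbon, bonded to C3 on one side and to C1 on the other, and C1 carries one hydrogen and the diazo group, with N8 positive and N5 negative as drawn. What stands on the right? Two molecules: the ketene `CC[C@H:3]([CH:1]=[C:7]=O)CC(=O)OC` and dinitrogen `[N:8]#[N:5]`, made up of N8 and N5. Which bond is new? C3-C1 forms, placing C3 on the carbon that held the diazo group. Which bonds are gone? C3-C7 breaks, and C1-N8 breaks. What becomes of C7? C7-C1 rises to a double bond, and C7 is now the central carbon of the ketene, between C1 and the oxygen. And the nitrogens? N8-N5 rises to a triple bond, and the formal charges are gone. What sits at C3? An ethyl group, a hydrogen and a methylene arm ending in a methyl ester. C3 is a stereocentre, and in the labelled drawing C1 stands in the position that C7 held, with the same handedness. The class is one in which one molecule becomes two; each reaction energy is the difference between the separate, relaxed molecules of the two sides: what the product side has, less what the reactant side has; a single level serves throughout, B3LYP-D3(BJ)/def2-SVP in the gas phase, for geometries and harmonic frequencies too. For this step the calculation gives a reaction energy of -20.9 kcal/mol in electronic energy and of -23.9 kcal/mol with zero-point energy: its correction is -3.0 kcal/mol. Splitting one molecule into two turns some vibrations into free motion; each vibration holds zero-point energy even at absolute zero, and the product side carries less of that energy. For the 8,144 computed steps of whatever class in which one molecule becomes two, the largest with 24 non-hydrogen atoms, the median of the corrections is -3.8 kcal/mol and four in five fall between -5.0 kcal/mol and -2.4 kcal/mol; for any such step of a class not counted here: take 3.8 kcal/mol off its electronic reaction energy; margin 1.4 kcal/mol. In this one class 110 steps are counted: median correction -2.9 kcal/mol, four fifths of them between -3.0 kcal/mol and -2.7 kcal/mol; this step's own correction lies at the lower end of that range. For a further step of the class: take 2.9 kcal/mol off its electronic reaction energy to obtain the one with zero-point energy; margin 0.2 kcal/mol, as far as that range reaches from the median; what the margin covers is the correction's spread, not the error of a reaction energy. Worked on this step, the rule by the count of molecules gives -24.7 kcal/mol; computed: -23.9 kcal/mol; 0.8 kcal/mol apart, inside the count's margin of 1.4 kcal/mol. With the class's median instead, -20.9 kcal/mol less 2.9 kcal/mol makes -23.8 kcal/mol, 0.1 kcal/mol away from the computed -23.9 kcal/mol, inside the class's margin of 0.2 kcal/mol; of the two the class's rule lands nearer. B3LYP-D3(BJ)/def2-SVP puts this step's electronic reaction energy too high: on the same geometries ωB97M-V/def2-TZVP gives -32.9 kcal/mol.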